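Groups first, read off `C[C@@:9]1(c2ccc(Cl)cc2)[CH2:8][C:3](=O)[O:5]1>>C[C:9](c1ccc(Cl)cc1)=[CH2:8].O=[C:3]=[O:5]`: C9 bears a methyl group and a para-chlorophenyl ring, C8 is a methylene carbon with two hydrogens, and C3 is a carbonyl carbon. As drawn, from left to right, this step is a loss of carbon dioxide from a beta-lactone ([2+2] cycloreversion to an alkene). The left side is one molecule, `C[C@@:9]1(c2ccc(Cl)cc2)[CH2:8][C:3](=O)[O:5]1`, whose four-membered lactone ring is made up of C9, C8, C3 and O5. O5 is the ring oxygen, bound to the carbonyl carbon C3 and to C9. As drawn, C9 is a stereocentre with four different groups on it; on the right it has three neighbours and is a stereocentre no longer. The right side is two molecules. One is `C[C:9](c1ccc(Cl)cc1)=[CH2:8]`, an alkene with C8 as its methylene end and C9 as the carbon that bears the aryl ring. The other is `O=[C:3]=[O:5]`, carbon dioxide, built from C3, O5 and the carbonyl oxygen of the lactone. Two bonds break, both in the ring: C8-C3 breaks and C9-O5 breaks. No pair of atoms is bonded on the right that was unbonded on the left. What is new on the product side is a second bond within two existing pairs: C8-C9 rises to a double bond, and O5-C3 rises to a double bond. The level is B3LYP-D3(BJ)/def2-SVP in the gas phase, for geometries and harmonic frequencies too; both reaction energies are differences between the separate, relaxed molecules of the two sides, product side less reactant side; throughout this class one molecule becomes two. The correction of this step is -2.4 kcal/mol: its reaction energy is -8.7 kcal/mol in electronic energy and -11.1 kcal/mol with zero-point energy. Splitting one molecule into two turns some vibrations into free motion; each vibration holds zero-point energy even at absolute zero, and the product side carries less of that energy. Taking every class together, over 8,144 computed steps in which one molecule becomes two, none larger than 24 non-hydrogen atoms, the correction has a median of -3.8 kcal/mol, and four in five lie between -5.0 kcal/mol and -2.4 kcal/mol; for any such step of a class not counted here: take 3.8 kcal/mol off its electronic reaction energy; margin 1.4 kcal/mol. For the 172 steps counted in this class alone the correction has a median of -2.6 kcal/mol and spans -3.2 kcal/mol to -2.3 kcal/mol in four cases of five; this step's own correction lies inside that range. The reaction energy with zero-point energy of a further step of this class is estimated by its electronic reaction energy less 2.6 kcal/mol, the margin being 0.6 kcal/mol, as far as that range reaches from the median; both margins are on the correction between the two kinds of energy, neither on the level's own error. For this step the coarser estimate is -12.5 kcal/mol, the computed value -11.1 kcal/mol: 1.4 kcal/mol away, inside the coarser rule's margin of 1.4 kcal/mol. The class's rule yields -8.7 kcal/mol less 2.6 kcal/mol, that is -11.3 kcal/mol, and leaves 0.2 kcal/mol to the computed -11.1 kcal/mol: inside the class's margin of 0.6 kcal/mol; here the class's rule comes nearer.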